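What does one group on the alkyne do to the two new bonds of this ring closure, when it stands on a carbon that takes one of them? Let us put the ethyl case on the board: `CC/[CH:4]=[N+:7](\C)[CH2-:9].CC[C:3]#[C:1]C>>CC[C@H:4]1[N:7](C)[CH2:9][C:1](C)=[C:3]1CC`. Reading the labels, the charged partner runs C4, N7, C9, and the alkyne carbons are C3, bearing the ethyl group, and C1, bearing a methyl group. Two bonds form, C4-C3 and C9-C1, and the product is a ring of five atoms, closed through N7.

Now we wipe out one thing: the ethyl group on C3 gives way to a methoxy group, and the alkyne becomes `C[C:1]#[C:3]OC`. The other partner stays as it is, `[CH2-]/[N+](C)=C/CC`. The change sits directly on an atom that gains a bond, and C1, the atom that gains the other bond, is its neighbour.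

Three questions go up on the board. How high is the barrier with each group? Does the bond at C3 respond, the bond at C1, or both? Where does each reaction end?

We fix our convention for energies here: the setting, unless another is named: electronic energy, ωB97M-V/def2-TZVP//B3LYP-D3(BJ)/def2-SVP, the gas phase, with a barrier measured from the separated molecules. For the exchange of one group for the other, going from the ethyl member to the methoxy member lowers the barrier in electronic energy above the separated molecules at ωB97M-V/def2-TZVP//B3LYP-D3(BJ)/def2-SVP in the gas phase by 1.8 kcal/mol, from 0.8 kcal/mol to -1.0 kcal/mol.

Now we look at each transition state, starting where the group sits. The bond to ask about next is C4-C3, at the carbon that carries the group. In the optimised structures, C4-C3 at the transition state of the ethyl member, 2.57 Å, is longer than that bond at the transition state of the methoxy member, 2.52 Å. Then we move one atom along the alkyne to the second new bond: C9-C1 at the transition state of the methoxy member, 2.74 Å, is longer than that bond at the transition state of the ethyl member, 2.52 Å.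

Next we hold the two new bonds against each other inside each structure. For the ethyl member, C4-C3 at the transition state of the ethyl member, 2.57 Å, is longer than C9-C1, 2.52 Å. For the methoxy member, C9-C1 at the transition state of the methoxy member, 2.74 Å, is longer than C4-C3, 2.52 Å.

Lengths are one measure, and bond orders are another: bond orders are Wiberg bond orders in the IAO basis, at B3LYP-D3(BJ)/def2-SVP. Which of the two new bonds has come further in each member? C9-C1 and C4-C3 are about equally far along at the transition state of the ethyl member, and at the transition state of the methoxy member, C4-C3 and C9-C1 are about equally far along. Setting the members side by side, the two members are about the same in the mean share of their change in bond order that the two forming bonds have made and the synchronicity, all at the transition state, and the transition state is early in both members.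

Where does each reaction end? Once the ring has closed, the reaction energy in electronic energy between the separate, relaxed molecules of the two sides at ωB97M-V/def2-TZVP//B3LYP-D3(BJ)/def2-SVP in the gas phase for the methoxy member, -99.9 kcal/mol, is lower than that for the ethyl member, -90.9 kcal/mol.

We also set the two barriers side by side at the method behind the geometries: the barrier in electronic energy above the separated molecules at B3LYP-D3(BJ)/def2-SVP in the gas phase for the ethyl member, -1.4 kcal/mol, is higher than that for the methoxy member, -3.0 kcal/mol.

Does the barrier go along with the C9-C1 distance at the transition state?

In this pair the lower barrier in electronic energy above the separated molecules at ωB97M-V/def2-TZVP//B3LYP-D3(BJ)/def2-SVP in the gas phase goes with the longer C9-C1 distance at the transition state.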